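What does this one step cost? I begin with the drawing: `CC(C)(C)[S@H+:1][SiH2-:3]>>CC(C)(C)[S:1][SiH3:3]`. The step drawn here, read from left to right, is a shift of a hydrogen from sulfur to silicon in the Lewis adduct of a silylene with a single thiol molecule, the second half of the insertion into the S-H bond, computed in the gas phase.

I read the left side atom by atom. S1 carries a tert-butyl group, H1 and a formal plus charge. It is bonded to Si3. Si3 carries two hydrogens and a formal minus charge. Now the right side. Both formal charges are gone. S1 keeps its tert-butyl group and its link to Si3. Si3 now holds three hydrogens, and H1 is one of them.

So I count the changes. Si3-H1 forms. S1-H1 breaks. The link between S1 and Si3 is drawn single on both sides, and I leave it aside for now. The tert-butyl group stands on S1, one atom away from Si3. It takes no part in the drawn bond changes.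

I start with the bond that must go: the optimised structure has an S1-H1 distance of 1.35 Å at the reactant end of the path. The new bond ends up with an Si3-H1 distance of 1.49 Å at the product end of the path. What happens to H1 at the top of the pass? The calculation places it with Si3-H1 at 1.65 Å and S1-H1 at 1.64 Å at the transition state.

Which of the two bonds has come further? I need bond orders for that. The bond orders are of Wiberg's kind, in the IAO basis and the charges are IAO charges, at B3LYP-D3(BJ)/def2-SVP. Here I note a bond order of 0.55 for Si3-H1 at the transition state and a bond order of 0.43 for S1-H1. At the transition state, Si3-H1 and S1-H1 are about equally far along. In numbers, on average the two forming and breaking bonds stand at 59% of their change in bond order at the transition state.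

Where between reactant and product does this point lie? The saddle point is central, and the path has a single stage.

And the link drawn alike on both sides? The calculation has a bond order of 0.81 for Si3-S1 at the transition state.

What becomes of the drawn plus on sulfur and the drawn minus on silicon? For sulfur I find 0.18 e on S1 at the reactant end of the path and then -0.07 e on S1 at the transition state. For silicon I find -0.08 e on Si3 at the reactant end of the path and then 0.16 e on Si3 at the transition state.

Now I can return to my question and settle the cost. Unless the sentence names something else, read every energy as electronic energy at ωB97X-D/def2-TZVP on geometries from B3LYP-D3(BJ)/def2-SVP in the gas phase and every barrier as measured from the minimum at the reactant end of the path. The computed climb is a barrier that comes to 19.4 kcal/mol in electronic energy above the minimum at the reactant end of the path at ωB97X-D/def2-TZVP//B3LYP-D3(BJ)/def2-SVP in the gas phase.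

One thing remains: where does the step end? The calculation arrives at a reaction energy that comes to -45.7 kcal/mol in electronic energy between the minima at the two ends of the path at ωB97X-D/def2-TZVP//B3LYP-D3(BJ)/def2-SVP in the gas phase.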